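How high is the barrier for `C[c:4]1[n:6][cH:1][cH:10][n:11][n:9]1.CO/[CH:2]=[CH:5]/C=O>>CO[C@H:2]1[C@H:10]2[CH:1]=[N:6][C@:4](C)([N:9]=[N:11]2)[C@@H:5]1C=O`, and what does its transition state look like?

The forecaster thought that three ring nitrogens would leave the ring electron poor and that the alkene would supply electrons through the methoxy group on C2. The step drawn here, read from left to right, is a Diels-Alder reaction of an azine with an alkene or allene. Partner A is `C[c:4]1[n:6][cH:1][cH:10][n:11][n:9]1`, which bears C1, C4, N6, N9, C10 and N11, and partner B is `CO/[CH:2]=[CH:5]/C=O`, which bears C2 and C5.

Read the drawing slowly. C4 carries a methyl group, C2 the methoxy group and C5 the formyl group, while C10 carries a hydrogen. Two new bonds form, C4-C5 and C10-C2. N9-N11 rises to a double bond, N6-C1 rises to a double bond and C5-C2 drops to a single bond.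

Now back to the reasoning made from the structures alone. The forecaster reasoned that the formyl group on C5 would pull electron density the other way and would weaken the interaction. It expected disturbing the ring to add a cost to the climb. It reasoned that the loss of translational and rotational freedom would add to the free-energy cost as well. For the geometry, the forecaster mistook C2 for the more nucleophilic alkene carbon, which in this enol ether is C5, and judged that C2 would reach toward C10. It expected C10-C2 to be the shorter bond. It also expected C4-C5 to trail, with a methyl group waiting on C4 and a formyl group on C5. The forecaster concluded that the transition state would be central.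

Let us now go through the calculation, one question at a time. It locates a saddle point with a single imaginary frequency of 565i cm-1, and the path runs in one stage. The optimised structure has C10-C2 measuring 2.02 Å at the transition state. The forecast of 2.15 Å for C10-C2 came out 0.13 Å too long, which counts as a hit. The other new bond appears as C4-C5 measuring 2.06 Å. The forecast of 2.50 Å for C4-C5 came out 0.44 Å too long. The path ends with C4-C5 measuring 1.57 Å at the product end of the path and C10-C2 measuring 1.57 Å. In the imaginary mode, C4-C5 makes up 40% of the stretching of the two forming bonds in the imaginary mode, and C10-C2 makes up 60% of the stretching of the two forming bonds in the imaginary mode.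

How far have the bonds come at the saddle point? To answer in numbers, note that bond orders are Wiberg bond orders in the IAO basis and charges are IAO charges, at B3LYP-D3(BJ)/def2-SVP. The structure has C4-C5 with a bond order of 0.45 at the transition state and C10-C2 with a bond order of 0.46. Among the bonds of the old frameworks stand N9-N11 with a bond order of 1.70, N6-C1 with a bond order of 1.65 and C5-C2 with a bond order of 1.26. C4-C5 has covered 49% of the way to its product bond order, and C10-C2 has covered 51% of the way to its product bond order. On average the two forming bonds stand at 50% of their change in bond order. The blind forecast that the transition state would be central holds: the transition state is central.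

What about the frontier orbitals of the two molecules? The gap from the HOMO of partner A to the LUMO of partner B at B3LYP-D3(BJ)/def2-SVP, 5.2 eV, is larger than the gap from the HOMO of partner B to the LUMO of partner A at B3LYP-D3(BJ)/def2-SVP, 4.6 eV.

That leaves the energy, and for it, unless something else is named, barriers are counted from the separated molecules and given in free energy (harmonic, 1 M), in the gas phase, at ωB97M-V/def2-TZVP//B3LYP-D3(BJ)/def2-SVP. Bending each molecule into its saddle-point shape has a price. The electronic distortion energy of partner A at B3LYP-D3(BJ)/def2-SVP in the gas phase, 31.2 kcal/mol, is larger than that of partner B, 18.8 kcal/mol. The 31.2 kcal/mol of electronic energy to distort partner A, the 18.8 kcal/mol of electronic energy to distort partner B and the electronic interaction energy of -26.5 kcal/mol between them add up to the barrier of 23.5 kcal/mol in electronic energy above the separated molecules at B3LYP-D3(BJ)/def2-SVP in the gas phase. The step as a whole has a barrier that comes to 38.9 kcal/mol in free energy (harmonic, 1 M) above the separated molecules at ωB97M-V/def2-TZVP//B3LYP-D3(BJ)/def2-SVP in the gas phase. The blind forecast of 28.0 kcal/mol for the barrier in free energy (harmonic, 1 M) above the separated molecules at ωB97M-V/def2-TZVP//B3LYP-D3(BJ)/def2-SVP in the gas phase came out 10.9 kcal/mol too low.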